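`Clc1ccccc1-[n:4]1[n:8][n:9][c:5](-c2ccccc2)[n:7]1`

A: An aryl ring with an ortho chlorine sits on N4 and a phenyl group sits on C5 of the five-membered ring in `Clc1ccccc1-[n:4]1[n:8][n:9][c:5](-c2ccccc2)[n:7]1>>Clc1ccccc1[N-:4][N+:7]#[C:5]c1ccccc1.[N:8]#[N:9]`.
B: What lies between those two substituted atoms?
A: On one side N7 alone, on the other the pair N8 and N9.
B: And which bonds change as drawn?
A: C5-N9 breaks and N4-N8 breaks. N8 and N9 leave as dinitrogen, and N4, N7 and C5 stay joined in a chain that carries both rings. The step drawn here, read from left to right, is a loss of dinitrogen from a 2,5-disubstituted tetrazole to a nitrile imine.
B: What should that cost, judged from the structures alone?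
A: The forecaster reasoned that taking apart the aromatic ring would cost a good deal of stabilization. It expected the triple bond of dinitrogen and the conjugation of the nitrile imine with both rings to pay some of that back. The forecaster concluded that the balance in electronic energy should still be uphill.
B: And the climb to the saddle point?
A: The forecaster argued that the ring would be broken open before the triple bond had formed. It expected a dissociative saddle point sitting above the product.
B: What does the calculation say, and on which terms?
A: Energies are given in electronic energy at ωB97M-V/def2-TZVP//B3LYP-D3(BJ)/def2-SVP in the gas phase, unless something else is named, and a barrier is counted from the reactant at its lowest located minimum. The calculation gives a barrier of 44.8 kcal/mol in electronic energy above the reactant at its lowest located minimum at ωB97M-V/def2-TZVP//B3LYP-D3(BJ)/def2-SVP in the gas phase. The blind forecast of 40.0 kcal/mol for the barrier in electronic energy above the reactant at its lowest located minimum at ωB97M-V/def2-TZVP//B3LYP-D3(BJ)/def2-SVP in the gas phase lies 4.8 kcal/mol under the calculated value.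
B: Is there a second starting point?
A: The minimum at the reactant end of the path is one, and from there the climb comes out as a barrier of 44.8 kcal/mol in electronic energy above the minimum at the reactant end of the path at ωB97M-V/def2-TZVP//B3LYP-D3(BJ)/def2-SVP in the gas phase.
B: Keep the saddle point and the minima where they are and change the level: what then?
A: With the saddle point and the minima on both sides kept as optimised at B3LYP-D3(BJ)/def2-SVP, the barrier in electronic energy above the reactant at its lowest located minimum in the gas phase comes to 34.4 kcal/mol at B3LYP-D3(BJ)/def2-SVP, 42.8 kcal/mol at PBE0-D3(BJ)/def2-SVP, 46.6 kcal/mol at ωB97X-D/def2-SVP and 44.8 kcal/mol at ωB97M-V/def2-TZVP.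
B: And each against the level of the geometries?
A: In electronic energy in the gas phase, the change from B3LYP-D3(BJ)/def2-SVP to PBE0-D3(BJ)/def2-SVP//B3LYP-D3(BJ)/def2-SVP raises the barrier, counted from the reactant at its lowest located minimum, by 8.5 kcal/mol. In electronic energy in the gas phase, the change from B3LYP-D3(BJ)/def2-SVP to ωB97X-D/def2-SVP//B3LYP-D3(BJ)/def2-SVP raises the barrier, counted from the reactant at its lowest located minimum, by 12.2 kcal/mol.
B: Where does the step lead?
A: The separate molecules of the two sides show a reaction energy of 18.9 kcal/mol in electronic energy between the separate, relaxed molecules of the two sides at ωB97M-V/def2-TZVP//B3LYP-D3(BJ)/def2-SVP in the gas phase. The blind forecast of 16.0 kcal/mol for the reaction energy in electronic energy between the separate, relaxed molecules of the two sides at ωB97M-V/def2-TZVP//B3LYP-D3(BJ)/def2-SVP in the gas phase lies 2.9 kcal/mol under the calculated value. The two ends of the path show a reaction energy of 18.9 kcal/mol in electronic energy between the minima at the two ends of the path at ωB97M-V/def2-TZVP//B3LYP-D3(BJ)/def2-SVP in the gas phase. Those ends also show a reaction energy of 14.2 kcal/mol in electronic energy between the minima at the two ends of the path at B3LYP-D3(BJ)/def2-SVP in the gas phase.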